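The question: when `N#CC[C:9]1=[CH:1][C@H:5](c2ccccc2)[O:6][C:8](=O)[CH2:3]1` loses carbon dioxide, how high is the barrier on the way to the Z-alkene and on the way to the E-alkene, and in what do the two transition states differ?

Two bonds have to break, C3-C8 and C5-O6. C3-C9 and C1-C5 rise to double bonds, O6-C8 rises to a double bond, and C9-C1 drops to a single bond. The starting structure `N#CC[C:9]1=[CH:1][C@H:5](c2ccccc2)[O:6][C:8](=O)[CH2:3]1` is a six-membered ring. C5 carries the phenyl group, C9 carries the cyanomethyl group, C3 is a ring methylene, and C8 is the carbonyl carbon of the ester group. O6 and C8 leave as carbon dioxide, with the carbonyl oxygen on C8, and C3, C9, C1 and C5 remain as a diene.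

Both paths share this list of bond changes. They go by different names, after the alkene each one gives. The Z-alkene path is `N#CC[C:9]1=[CH:1][C@H:5](c2ccccc2)[O:6][C:8](=O)[CH2:3]1>>N#CC[C:9](/[CH:1]=[CH:5]\c1ccccc1)=[CH2:3].O=[C:8]=[O:6]`, with the diene `C=C(/C=C\c1ccccc1)CC#N`. The E-alkene path is `N#CC[C:9]1=[CH:1][C@H:5](c2ccccc2)[O:6][C:8](=O)[CH2:3]1>>N#CC[C:9](/[CH:1]=[CH:5]/c1ccccc1)=[CH2:3].O=[C:8]=[O:6]`, with the diene `[CH2:3]=[C:9](/[CH:1]=[CH:5]/c1ccccc1)CC#N`. At C1-C5, the phenyl group and C9 stand on one side of the double bond in the Z-alkene and on opposite sides in the E-alkene.

Three things are open. How far have the breaking bonds come at each transition state? How high is each barrier? And what tells the two transition states apart?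

Start with the bonds. Bond orders are Wiberg bond orders in the IAO basis and charges are IAO charges, at B3LYP-D3(BJ)/def2-SVP. Following the Z-alkene path to its saddle point, the two breaking bonds have made 57% of their change in bond order on average at the Z-alkene transition state. Which of C3-C8 and C5-O6 has changed further there? The optimised structure answers plainly: at the Z-alkene transition state, C5-O6 is further along than C3-C8. Now the E-alkene path, with the same two bonds: the two breaking bonds have made 52% of their change in bond order on average at the E-alkene transition state. Which of the two has changed further here? In the calculation, C5-O6 is further along than C3-C8 at the E-alkene transition state.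

Next come the heights of the two saddle points. Unless something else is named, an energy here is an electronic energy at ωB97M-V/def2-TZVP on geometries from B3LYP-D3(BJ)/def2-SVP in the gas phase, and a barrier is counted from the reactant at its lowest located minimum. Set side by side in the calculation, from the E-alkene path to the Z-alkene path the barrier in electronic energy above the reactant at its lowest located minimum at ωB97M-V/def2-TZVP//B3LYP-D3(BJ)/def2-SVP in the gas phase goes up by 7.9 kcal/mol, from 37.5 kcal/mol to 45.4 kcal/mol. The E-alkene path is favoured over the Z-alkene path, of the paths computed.

What tells the two transition states apart is best taken one question at a time. Where does each stand between reactant and products? The transition state is central in both paths. How evenly do C3-C8 and C5-O6 change on each path? The synchronicity at the Z-alkene transition state, 0.64, is larger than that at the E-alkene transition state, 0.56. And the charges on the four atoms of these two bonds? The two paths are about the same in the charge on C3, the charge on C5, the charge on O6 and the charge on C8, all at the transition state.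

How do the two product sides stand against the reactant? The reaction energy in electronic energy between the separate, relaxed molecules of the two sides at ωB97M-V/def2-TZVP//B3LYP-D3(BJ)/def2-SVP in the gas phase on the E-alkene path, -0.5 kcal/mol, is lower than that on the Z-alkene path, 4.0 kcal/mol.

One further look at the two saddle points uses the energies from the geometry optimisation itself: the barrier in electronic energy above the reactant at its lowest located minimum at B3LYP-D3(BJ)/def2-SVP in the gas phase on the Z-alkene path, 37.6 kcal/mol, is higher than that on the E-alkene path, 30.4 kcal/mol.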